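In `N[C:3](=O)[C:1](=O)C[CH:6]=[CH2:4]>>N[C:3](=O)[CH2:4][CH:6]1C[C:1]1=O`, the bonds to be made are C3-C4 and C1-C6, and the bond to be broken is C3-C1. In this step two carbon-carbon bonds form, a carbon-carbon bond breaks and a carbon-carbon double bond becomes a single bond; the steps of its class, steps that start from one molecule, taken from a public data set and computed anew, all share this pattern of bonds between the same elements. For the class it counts which bonds change and which of them share an atom, nothing else in the molecule; no member has more than 10 non-hydrogen atoms.

What is the reactant? It is an open chain of five carbons with an amide group at one end and a terminal double bond at the other. C3 is the amide carbon: it bears an oxygen and an amino group, and its remaining bond goes to C1. C1 is a ketone carbon, bonded to its oxygen, to C3 and to a methylene group. That methylene group links C1 to C6. C6 bears one hydrogen and is doubly bonded to C4, the methylene end of the chain.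

Where do the reacting atoms meet? C3 and C1 are neighbours in the reactant, and so are C6 and C4. At the saddle point these four atoms form a ring of four atoms.

What is new in the product? C1-C6 closes a three-membered ring of C1, C6 and the methylene carbon, with C1 as its ketone carbon. C3-C4 is a new bond, and C6-C4 drops to a single bond. C4 is now a methylene group that joins the ring atom C6 to the amide carbon C3.

Both barriers count from the minimum at the reactant end of the path, at B3LYP-D3(BJ)/def2-SVP in the gas phase, with geometries and harmonic frequencies of that level; in this class one molecule passes through the saddle point. A barrier with zero-point energy is the electronic barrier plus the change in the energy that vibrations retain at absolute zero. The electronic barrier of this step, 84.5 kcal/mol, becomes 82.4 kcal/mol with zero-point energy: the correction amounts to -2.1 kcal/mol. Counted over 257 of the class's steps, the correction has a median of -2.0 kcal/mol; the middle four fifths reach from -3.1 kcal/mol to -1.3 kcal/mol; the step told here lies inside that range. A margin of 1.1 kcal/mol around the electronic barrier less 2.0 kcal/mol took in at least four in five of these steps: keep it for a further step. Checked on this step itself: 82.5 kcal/mol from the rule, 82.4 kcal/mol from the calculation, a distance of 0.1 kcal/mol, inside the margin.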